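A: Begin with what the forecaster could see: the drawn structures, the list of bonds that change, and what was asked. It saw no energy, no length and no bond order. The reactant is `C[CH:3]1[C:2](=O)N[N:4](C)[C:8]1=O`, a ring of five atoms with two neighbouring nitrogens and two carbonyl carbons.

B: And which bonds are at stake?

A: N4-C2 forms, C3-C2 breaks, and N4-C8 breaks. The fragments are `C[CH:3]=[C:8]=O`, built on C3 and C8, and `C[N:4]1N[C:2]1=O`, a ring of three atoms that holds N4, the other nitrogen and C2.

B: How did the reasoning go from there?

A: The forecaster judged both products to be costly in energy. It reasoned that products so high should pull the transition state toward their own look. The forecaster argued that bond breaking would have to go a long way before the new bond could pay anything back. C3-C2 was expected to be stretched well past a single bond. N4-C8 was expected to be elongated too, though to a smaller degree, since the forecaster thought the carbonyl carbon would keep some attraction to the nitrogen until the ketene is almost made. The two methyl groups, the forecaster thought, could help only slightly. A very high barrier was expected.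

B: Then to the optimised saddle point. What shape do the reacting atoms take?

A: They form a ring of four atoms: N4, C2, C3 and C8. Take the carbon-carbon bond of that ring to begin with. It starts from a C3-C2 distance of 1.53 Å at the reactant end of the path, and the saddle point shows a C3-C2 distance of 2.37 Å at the transition state. The forecast of 2.15 Å for C3-C2 came out 0.22 Å too short.

B: And the amide bond?

A: The calculation has an N4-C8 distance of 1.38 Å at the reactant end of the path, and then an N4-C8 distance of 1.55 Å at the transition state. For this second distance, the forecast of 1.95 Å for N4-C8 came out 0.40 Å too long.

B: What about the bond that closes the small ring?

A: The geometry has an N4-C2 distance of 1.55 Å, on the way to an N4-C2 distance of 1.37 Å at the product end of the path.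

B: Lengths are one measure. How far has each bond come in terms of bond order?

A: A convention is needed here: the bond orders are of Wiberg's kind, in the IAO basis and the charges are IAO charges, at B3LYP-D3(BJ)/def2-SVP. By that measure, C3-C2 has made 74% of its change in bond order at the transition state. Next to it, N4-C2 has made 64% of its change in bond order, and N4-C8 has made 34% of its change in bond order.

B: Is there a figure for the three as a group?

A: Yes: on average the three forming and breaking bonds stand at 57% of their change in bond order. On the position of the saddle point along the path, the blind forecast that the transition state would be late does not hold: this is a central transition state.

B: Does the amide bond also trail along the path itself?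

A: Along the path N4-C8 lags behind C3-C2, and the path runs in one stage.

B: Now the energies. By what convention are they counted?

A: In what comes next, the level is ωB97M-V/def2-TZVP//B3LYP-D3(BJ)/def2-SVP in the gas phase and the energies are given in electronic energy, unless something else is named; a barrier is counted from the minimum at the reactant end of the path. Between the two ends the calculation finds a reaction energy in electronic energy between the minima at the two ends of the path at ωB97M-V/def2-TZVP//B3LYP-D3(BJ)/def2-SVP in the gas phase that comes to 70.2 kcal/mol.

B: And the height of the saddle point?

A: Across the three methods, the barrier in electronic energy above the minimum at the reactant end of the path in the gas phase, always with the saddle point and the minima on both sides as optimised at B3LYP-D3(BJ)/def2-SVP, comes to 96.2 kcal/mol at B3LYP-D3(BJ)/def2-SVP, 95.3 kcal/mol at M06-2X/def2-TZVP and 97.4 kcal/mol at ωB97M-V/def2-TZVP. The blind forecast of 68.0 kcal/mol for the barrier in electronic energy above the minimum at the reactant end of the path at ωB97M-V/def2-TZVP//B3LYP-D3(BJ)/def2-SVP in the gas phase came out 29.4 kcal/mol too low.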